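`C1CC1/[CH:3]=[S+:5]/[O-:6].C[C:2]#[C:9]Br`

A cyclopropyl group and one hydrogen sit on C3, the carbon end of `C1CC1/[CH:3]=[S+:5]/[O-:6]`. S5 stands next to C3, with O6 and its negative charge beyond it. In `C[C:2]#[C:9]Br` a methyl group sits on C2 and a bromine on C9. The step is drawn as `C1CC1/[CH:3]=[S+:5]/[O-:6].C[C:2]#[C:9]Br>>C[C:2]1=[C:9](Br)[O:6][S:5][C@H:3]1C1CC1`.

Which bonds must change? C3-C2 and O6-C9 form, so a ring closes. The ring of the product has five atoms, running C2, C9, O6, S5, C3. C3-S5 drops to a single bond. C2-C9 is drawn triple on the left and double on the right.

As drawn, from left to right, this step is a 1,3-dipolar cycloaddition of a sulfine (a thiocarbonyl oxide) to an alkyne.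

How hard should this be? The forecaster reasoned that the bromoalkyne would be only mildly activated. The forecaster argued that the sulfine would give up its delocalized charge distribution and that the alkyne would have to bend.

How far should the step fall? The forecaster reasoned that two pi bonds would be exchanged for a carbon-carbon and a carbon-oxygen single bond. The forecaster expected this exchange to be favourable. The forecaster thought that the weak sulfur-oxygen single bond kept in the ring would stand against it.

How high is the climb? For all that comes now, energies are given in electronic energy at ωB97M-V/def2-TZVP//B3LYP-D3(BJ)/def2-SVP in the gas phase, unless something else is named, and a barrier is counted from the separated molecules. The calculation finds a barrier of 24.3 kcal/mol in electronic energy above the separated molecules at ωB97M-V/def2-TZVP//B3LYP-D3(BJ)/def2-SVP in the gas phase. The blind forecast of 22.0 kcal/mol for the barrier in electronic energy above the separated molecules at ωB97M-V/def2-TZVP//B3LYP-D3(BJ)/def2-SVP in the gas phase was 2.3 kcal/mol too low.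

What does that climb look like in other kinds of energy? The first correction is zero-point motion, and with it comes a barrier of 25.3 kcal/mol in electronic energy with zero-point energy above the separated molecules at ωB97M-V/def2-TZVP//B3LYP-D3(BJ)/def2-SVP in the gas phase. Enthalpy is next, with a barrier of 24.8 kcal/mol in enthalpy above the separated molecules at ωB97M-V/def2-TZVP//B3LYP-D3(BJ)/def2-SVP in the gas phase.

The next quantity is the one that enters the rate constant of a step: the reversible work of carrying the reactants up to the top of the pass at fixed temperature and pressure. Harmonic vibrations yield a barrier of 36.8 kcal/mol in free energy (harmonic, 1 atm) above the separated molecules at ωB97M-V/def2-TZVP//B3LYP-D3(BJ)/def2-SVP in the gas phase. Going from electronic energy to free energy (harmonic, 1 atm) at B3LYP-D3(BJ)/def2-SVP in the gas phase raises the barrier, counted from the separated molecules, by 12.5 kcal/mol. Another treatment of the low modes yields a barrier of 37.6 kcal/mol in free energy (low modes after Grimme, 1 atm) above the separated molecules at ωB97M-V/def2-TZVP//B3LYP-D3(BJ)/def2-SVP in the gas phase. Changing the standard state yields a barrier of 34.9 kcal/mol in free energy (harmonic, 1 M) above the separated molecules at ωB97M-V/def2-TZVP//B3LYP-D3(BJ)/def2-SVP in the gas phase. The same change with the other low-mode treatment yields a barrier of 35.7 kcal/mol in free energy (low modes after Grimme, 1 M) above the separated molecules at ωB97M-V/def2-TZVP//B3LYP-D3(BJ)/def2-SVP in the gas phase.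

Where does the step lead? The path closes with a reaction energy of -51.6 kcal/mol in electronic energy between the minima at the two ends of the path at ωB97M-V/def2-TZVP//B3LYP-D3(BJ)/def2-SVP in the gas phase. The same two minima also carry a reaction energy of -59.7 kcal/mol in electronic energy between the minima at the two ends of the path at B3LYP-D3(BJ)/def2-SVP in the gas phase. The two sides show a reaction energy of -54.7 kcal/mol in electronic energy between the separate, relaxed molecules of the two sides at ωB97M-V/def2-TZVP//B3LYP-D3(BJ)/def2-SVP in the gas phase. The blind forecast of -38.0 kcal/mol for the reaction energy in electronic energy between the separate, relaxed molecules of the two sides at ωB97M-V/def2-TZVP//B3LYP-D3(BJ)/def2-SVP in the gas phase was 16.7 kcal/mol too high.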